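What sits on the reacting atoms? In `C[C:1](N)=[O:6]` the carbonyl carbon C1 bears a methyl group, an amino group and the doubly bonded oxygen O6. In `[H]/N=[CH:8]/N` the carbon C8 bears an amino group, a doubly bonded imine nitrogen and the hydrogen H8. The product is one molecule, `[H]/N=[C:8](/N)[O:6][C@@H:1](C)N`.

Which bonds have to change? Setting the two drawn sides next to each other, C1-H8 forms, O6-C8 forms and C8-H8 breaks. The carbon-oxygen double bond C1-O6 drops to a single bond. C1, O6, C8 and H8 are the reacting atoms, so they make up a ring of four atoms at the saddle point.

What would one expect from the structures alone? The forecaster reasoned that a hydrogen handed between two carbons inside so small a ring would overlap poorly, and that this should make the step costly. It thought that the two nitrogens on C8 would make that carbon a willing giver of a hydride-like hydrogen. The forecaster argued that the amino group on C1 would make that carbon a reluctant taker, so the step should be slowed by it. The forecaster judged that the approach of O6 would help C8 to release H8. From a count of bonds made and lost the forecaster concluded that the two sides should lie close in energy, so that the two partial bonds to H8 would come out alike in length. Because O6 would be drawing density from C8 as the hydrogen shifts, the forecaster expected C8-H8 to be somewhat further along than C1-H8, with C1-H8 expected to be the longer of the two.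

How long are the three bonds at the saddle point? The calculation gives lengths of 1.33 Å for C1-H8 and 1.92 Å for O6-C8 and 1.45 Å for C8-H8 at the transition state. On the forming bond to hydrogen: the forecast of 1.40 Å for C1-H8 came out 0.07 Å too long, which counts as a hit. On the breaking bond to hydrogen: the forecast of 1.32 Å for C8-H8 came out 0.13 Å too short, which counts as a hit. The guess that C1-H8 would be longer than C8-H8, however, did not hold.

How far has each bond come? A word on terms is needed here: by bond order is meant the Wiberg bond order in the IAO basis, by charge the IAO charge, at B3LYP-D3(BJ)/def2-SVP on the data set's geometries. On the two bonds to H8: C1-H8 has made 53% of its change in bond order at the transition state, and C8-H8 has made 64% of its change in bond order. On the comparison of these two: the blind forecast that C8-H8 would be further along than C1-H8 at the transition state has the numbers leaning in its favour: they put C8-H8 ahead, though not by enough on every measure for a firm call. The carbon-oxygen contact is the third to ask about: O6-C8 has made 32% of its change in bond order at the transition state. Against the hydrogen's new bond, at the transition state, O6-C8 is less advanced than C1-H8, and C8-H8 is further along than O6-C8 at the transition state. The carbonyl bond itself shows a bond order of 1.12 for C1-O6 at the transition state.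

Where does the saddle point stand between the two sides? By the calculation, the three forming and breaking bonds have made 50% of their change in bond order on average, and this is a central transition state. The calculation also gives a synchronicity of 0.83 at the transition state.

Does the hydrogen carry charge in the ring? The calculation finds a charge of 0.00 e on H8 at the transition state, flanked by a charge of 0.37 e on C8 and a charge of 0.37 e on C1. The oxygen has a charge of -0.62 e on O6.

How high is the barrier? The convention comes before the number: unless something else is named, an energy here is an electronic energy at B3LYP-D3/TZVP in the gas phase, and a barrier is counted from the separate reactants, each as the data set optimised it on its own. Bond orders and charges are ours, at B3LYP-D3(BJ)/def2-SVP on the geometries of the RGD1 data set; the energies are that set's own, at B3LYP-D3/TZVP; the set assigned the saddle point to this reaction with a trained classifier, and it reports no path followed from it at a DFT level. The calculation gives a barrier of 78.9 kcal/mol in electronic energy at B3LYP-D3/TZVP in the gas phase (above the separate reactants, each as the data set optimised it on its own). On the height: the blind forecast of 43.0 kcal/mol for the barrier in electronic energy at B3LYP-D3/TZVP in the gas phase (above the separate reactants, each as the data set optimised it on its own) came out 35.9 kcal/mol too low.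

How do the two sides compare? The calculation gives a reaction energy in electronic energy at B3LYP-D3/TZVP in the gas phase (between the molecules of the two sides, each as the data set optimised it on its own) that comes to 5.8 kcal/mol. For the way back it gives a 73.1 kcal/mol reverse barrier in electronic energy at B3LYP-D3/TZVP in the gas phase (above the product as the data set optimised it on its own).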